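Note to self, start from the drawing: `[CH2:2]=[O+:3][O-:6].CC(C)(C)[CH:1]=[CH2:5]>>CC(C)(C)[C@@H:1]1[CH2:2][O:3][O:6][CH2:5]1`. One three-atom partner, `[CH2:2]=[O+:3][O-:6]`, meets two alkenes, `[CH2:5]=[CH:1]C(C)(C)C` and `[CH2:5]=[CH:1]c1ccc(C(F)(F)F)cc1`, and the alkenes differ in one thing: the group on C1. In one member C1 carries a saturated tert-butyl group, and in the other it carries a 4-(trifluoromethyl)phenyl ring. C2-C1 forms and O6-C5 forms. C1 is one of the atoms that takes a new bond, so the varied group sits right on a reacting atom. The product `CC(C)(C)C1COOC1` is a five-membered ring.

What would one say from the structures alone? The forecaster reasoned that the aryl ring would be in conjugation with the alkene and would improve both directions of orbital interaction with the partner. It argued that the ring would also spread out any electron deficiency or odd-electron character developing at C1. The trifluoromethyl group should pull further on the ring, and the forecaster judged that the aryl group would help whichever interaction dominated. The tert-butyl group was thought to offer weak inductive donation and no conjugation. Its barrier should stay near that of a simple unactivated alkene. The forecaster expected the 4-(trifluoromethyl)phenyl member to have the lower barrier, and it guessed a size for the gap.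

Energies are given in electronic energy at ωB97M-V/def2-TZVP//B3LYP-D3(BJ)/def2-SVP in the gas phase, unless something else is named, and a barrier is counted from the separated molecules. The blind forecast that the 4-(trifluoromethyl)phenyl member would have the lower barrier holds: the barrier in electronic energy above the separated molecules at ωB97M-V/def2-TZVP//B3LYP-D3(BJ)/def2-SVP in the gas phase for the tert-butyl member, -0.2 kcal/mol, is higher than that for the 4-(trifluoromethyl)phenyl member, -4.0 kcal/mol. On the size of the gap, the blind forecast of 3.0 kcal/mol for the gap by which the 4-(trifluoromethyl)phenyl member would lie below the other, both barriers taken in electronic energy above the separated molecules at ωB97M-V/def2-TZVP//B3LYP-D3(BJ)/def2-SVP in the gas phase, came out 0.8 kcal/mol too small, which counts as a hit. As a plain difference, the barrier in electronic energy above the separated molecules at ωB97M-V/def2-TZVP//B3LYP-D3(BJ)/def2-SVP in the gas phase of the 4-(trifluoromethyl)phenyl member lies 3.8 kcal/mol below that of the tert-butyl member.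

Now the transition states, exo in both members. The group stands on C1. The first bond to ask about is the one that closes there. C2-C1 at the transition state of the 4-(trifluoromethyl)phenyl member, 2.52 Å, is longer than that bond at the transition state of the tert-butyl member, 2.45 Å. The other new bond closes at C5, the neighbour of C1. O6-C5 at the transition state of the tert-butyl member, 2.38 Å, is longer than that bond at the transition state of the 4-(trifluoromethyl)phenyl member, 2.29 Å.

Next, how far each bond has come, and here by bond order is meant the Wiberg bond order in the IAO basis, at B3LYP-D3(BJ)/def2-SVP. At the transition state of the tert-butyl member, C2-C1 and O6-C5 are about equally far along, and O6-C5 and C2-C1 are about equally far along at the transition state of the 4-(trifluoromethyl)phenyl member. The two members are about the same in the mean share of their change in bond order that the two forming bonds have made and the synchronicity, all at the transition state. On the position along the path, the transition state is early in both members. At the product end, the reaction energy in electronic energy between the separate, relaxed molecules of the two sides at ωB97M-V/def2-TZVP//B3LYP-D3(BJ)/def2-SVP in the gas phase for the tert-butyl member, -70.0 kcal/mol, is lower than that for the 4-(trifluoromethyl)phenyl member, -68.9 kcal/mol.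

Does the O6-C5 distance go along with the barrier in this pair?

In this pair the lower barrier in electronic energy above the separated molecules at ωB97M-V/def2-TZVP//B3LYP-D3(BJ)/def2-SVP in the gas phase goes with the shorter O6-C5 distance at the transition state.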